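Exam question: follow the reaction `C=C/[CH:1]=[N+:9](/C)[O-:3].c1cncc(C[C:8]#[CH:2])c1>>C=C[C@@H:1]1[N:9](C)[O:3][CH:2]=[C:8]1Cc1cccnc1` along its path from the reactant end to the product end, and state where the transition state lies and how the two new bonds change.

Answer: at the reactant end stand two separate molecules, `C=C/[CH:1]=[N+:9](/C)[O-:3]` and `c1cncc(C[C:8]#[CH:2])c1`, with every bond as drawn on the left. As drawn, from left to right, this step is a 1,3-dipolar cycloaddition of a nitrone to an alkyne. In the nitrone, C1 carries a vinyl group and a hydrogen and is doubly bonded to N9. N9 bears a methyl group and a formal positive charge, and O3, singly bonded to N9, bears a formal negative charge. In the alkyne, C8 and C2 are joined by a triple bond. C2 is the terminal carbon with its hydrogen, and C8 carries a methylene group that links it to a six-membered pyridine ring.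

The product is `C=C[C@@H:1]1[N:9](C)[O:3][CH:2]=[C:8]1Cc1cccnc1`. Two bonds form, C1-C8 and O3-C2, and they close a five-membered ring through C1, N9, O3, C2 and C8. As drawn, C1-N9 drops to a single bond and C8-C2 goes from a triple to a double bond. The formal charges on N9 and O3 are gone, the vinyl group stays on C1, and the methylene group stays on C8. What the drawings leave open is the course of the path between these two ends.

The setting, unless another is named: electronic energy, B3LYP-D3(BJ)/def2-SVP, the gas phase, with a barrier measured from the complex of the two partners. The bond orders are of Wiberg's kind, in the IAO basis and the charges are IAO charges.

Where does the transition state lie? 43% of the stretch of the path in which the bonds change lies before the transition state. The atoms to look at there are C1 with C8 and O3 with C2: 43% into the stretch of the path in which the bonds change, the electronic energy at B3LYP-D3(BJ)/def2-SVP in the gas phase stands at 19.8 kcal/mol above the complex of the two partners; C1-C8 is 2.23 Å long (bond order 0.32), O3-C2 is 1.99 Å long (0.39). The climb to that transition state comes out as a barrier that comes to 19.8 kcal/mol above the complex of the two partners, in electronic energy at B3LYP-D3(BJ)/def2-SVP in the gas phase. Beside it stands a barrier that comes to 21.6 kcal/mol above the complex of the two partners, in electronic energy at ωB97M-V/def2-TZVP//B3LYP-D3(BJ)/def2-SVP in the gas phase.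

How far have the bond changes come at the transition state? Judged by how far the bond changes have come at the transition state, 34% on average (under 40% early, over 60% late), the transition state is early; the per cent of the stretch says where it lies on the way, which is another measure. Which of the two new bonds has come further at that point? At the transition state, O3-C2 and C1-C8 are about equally far along.

The path runs in one stage. Do O3-C2 and C1-C8 change together or one after the other? Along the path O3-C2 and C1-C8 change together. On the progress of each new bond, C1-C8 is half changed at 55% of the stretch of the path in which the bonds change, and O3-C2 is half changed at 54% of that stretch.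

The same atoms C1, C8, O3 and C2 come next: 96% into the stretch of the path in which the bonds change, the electronic energy at B3LYP-D3(BJ)/def2-SVP in the gas phase stands at 23.6 kcal/mol below the complex of the two partners; C1-C8 is 1.60 Å long (bond order 0.91), O3-C2 is 1.44 Å long (0.99). The path goes on beyond the point at 96% of that stretch: the energy there is still 10.2 kcal/mol above the minimum at the product end of the path. The calculation gives a reaction energy of -33.8 kcal/mol between the minima at the two ends of the path, in electronic energy at B3LYP-D3(BJ)/def2-SVP in the gas phase.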